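`O=c1o[cH:6][cH:8][cH:7][c:5]1Cl.[CH:1]#[CH:3]>>O=C1O[C@@H:6]2[CH:8]=[CH:7][C@@:5]1(Cl)[CH:1]=[CH:3]2`

`O=c1o[cH:6][cH:8][cH:7][c:5]1Cl.c1coc([C:3]#[CH:1])n1>>O=C1O[C@H:6]2[CH:8]=[CH:7][C@:5]1(Cl)[CH:1]=[C:3]2c1ncco1`

The pair shown is made of two reactions of a single class: from left to right as drawn, a Diels-Alder reaction of a 2-pyrone with an alkyne each time.

One change separates the two drawings: the hydrogen on C3 in the hydrogen member is an oxazol-2-yl group in the oxazol-2-yl member. Left-hand side, both members: the same chlorinated pyrone, with chlorine on C5 and a hydrogen on each of C6, C7 and C8, plus an alkyne, C1 triple-bonded to C3. In the hydrogen member the alkyne is ethyne, one hydrogen on each end. In the oxazol-2-yl member C1 has the hydrogen and C3 carries the oxazol-2-yl group.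

Right-hand side, both members: one molecule, a bridged bicyclic lactone. C5-C1 and C6-C3 are the two new bonds, and they close a six-membered carbon ring running C5, C1, C3, C6, C8, C7. C5, with its chlorine, and C6 are now the bridgeheads, each with four single bonds. As drawn, C1-C3 is a double bond on the right, C5-C7 and C8-C6 are single bonds, and C7-C8 is a double bond. No link between two atoms is gone.

Where the group sits: directly on an atom whose bonds change, on both sides. On the left that atom is the alkyne carbon C3. On the right it is C3 of the C1-C3 double bond, bonded to C6 and next to C1.

Lower means further towards the negative; at 1.0 kcal/mol or less apart, two reaction energies are too close to call; the structures of reactants and products were optimised once, in the gas phase, and both media use them; one definition serves both members: right-hand side less left-hand side, taken between the separate, relaxed molecules of the two sides; the reaction energies compared are electronic ones, from the single level B3LYP-D3(BJ)/def2-SVP.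

The hydrogen member has a reaction energy of -36.8 kcal/mol in the gas phase, the oxazol-2-yl member one of -41.9 kcal/mol, so that the oxazol-2-yl member lies 5.1 kcal/mol lower.

In a conductor-like polarizable continuum model of toluene, -35.6 kcal/mol is computed as the reaction energy of the hydrogen member, -40.2 kcal/mol as that of the oxazol-2-yl member; the oxazol-2-yl member's reaction energy is the lower of the two, by 4.6 kcal/mol.

Subtracting the hydrogen member's reaction energy from the oxazol-2-yl member's gives the energy of a formal exchange: the oxazol-2-yl member's reaction forwards, the hydrogen member's backwards.

The hydrogen member's reaction energy shifts by +1.2 kcal/mol between the gas phase and the conductor-like model of toluene; the oxazol-2-yl member's shifts by +1.7 kcal/mol; the difference was -5.1 kcal/mol and becomes -4.6 kcal/mol: a change of 0.5 kcal/mol.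

Within the class (533 counted pairs from 315 reactions), one reaction energy shifts by 1.1 kcal/mol and a pair's difference by 0.3 kcal/mol (median sizes); in eight pairs out of ten the difference changes by 0.5 kcal/mol at most; a lower member can be named in the gas phase in 414 pairs: in the conductor-like model of toluene the same member is lower in 395, the other in none, and the call is too close in 19; that count includes this pair.

If the pair is a new one of this class, take the difference in the conductor-like model of toluene to be its value in the gas phase: within 0.5 kcal/mol of that value eight times out of ten; the ranking is kept in 395 of 414 ranked pairs; the 0.3 kcal/mol of a difference compares with 1.1 kcal/mol for a reaction energy on its own: at least double; whether the continuum model is right in itself, these counts do not say.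

This pair: a change of 0.5 kcal/mol in the difference, within the 0.5 kcal/mol that covers eight pairs in ten; in the gas phase as in the conductor-like model of toluene, the lower reaction energy belongs to the oxazol-2-yl member.

How often such an estimate holds was counted on some computed cases of the class; for further cases it may hold less often.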